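Two molecules, two ways to join them. The starting structures are `C=CC[N+](=C)[O-]` and `C=C(C)C`, the same for both paths. In the labelled form `C=CC[N+:6](=[CH2:9])[O-:8]`, N6 is doubly bonded to C9 and singly bonded to O8, with a positive formal charge on N6 and a negative one on O8; the allyl group on N6 stays as drawn throughout. In `C[C:2](C)=[CH2:7]`, C2 carries two methyl groups and C7 is the methylene end of the double bond.

The three-atom unit of C9, N6 and O8 must attach at both of its ends, and the double bond offers two carbons. On the substituted carbon at carbon path, C9-C2 forms and O8-C7 forms, giving `C=CC[N:6]1[CH2:9][C:2](C)(C)[CH2:7][O:8]1`. On the substituted carbon at oxygen path, C9-C7 forms and O8-C2 forms, giving `C=CC[N:6]1[CH2:9][CH2:7][C:2](C)(C)[O:8]1`. In both products, C9-N6 drops to a single bond and C2-C7 drops to a single bond. Each product holds a five-membered ring of N6, O8, C9, C2 and C7. The substituted carbon C2 ends up bonded to C9 in one ring and to O8 in the other.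

The drawings leave the real matters open. Which pairing comes with the lower barrier? What do the two transition states look like, and what separates them?

Start with the bonds, and with the yardstick for them: the bond orders are of Wiberg's kind, in the IAO basis and the charges are IAO charges, at B3LYP-D3(BJ)/def2-SVP. At each transition state the reacting atoms form a ring of five atoms, with two new bonds forming in it. How far has each come? C9-C2 has covered 42% of the way to its product bond order at the transition state of the substituted carbon at carbon path, and O8-C7 has covered 38% of the way to its product bond order. The rival pairing has figures of its own: C9-C7 has covered 40% of the way to its product bond order at the transition state of the substituted carbon at oxygen path, and O8-C2 has covered 31% of the way to its product bond order. Do these figures place the saddle points near the reactants or near the products? The transition state is early in both paths.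

Next comes the height of each barrier, and a height needs its terms: barriers are counted from the separated molecules; unless something else is named they are given in electronic energy, in the gas phase, at ωB97M-V/def2-TZVP//B3LYP-D3(BJ)/def2-SVP. Going from the substituted carbon at carbon path to the substituted carbon at oxygen path lowers the barrier in electronic energy above the separated molecules at ωB97M-V/def2-TZVP//B3LYP-D3(BJ)/def2-SVP in the gas phase by 4.6 kcal/mol, from 16.7 kcal/mol to 12.1 kcal/mol. On that gap, the substituted carbon at oxygen path is favoured over the substituted carbon at carbon path, of the paths computed.

A gap in energy still says nothing about the structures, so a sceptic looks next at what can be inspected at the two saddle points. How is charge spread over the reacting atoms? At C9, the charge on C9 at the transition state of the substituted carbon at carbon path, -0.19 e, and that at the transition state of the substituted carbon at oxygen path, -0.18 e, are about the same. At O8, the charge on O8 at the transition state of the substituted carbon at carbon path, -0.43 e, is more positive than that at the transition state of the substituted carbon at oxygen path, -0.47 e. The two carbons of the old double bond remain to be checked. The structure with C2 joining C9 carries -0.01 e on C2 at the transition state of the substituted carbon at carbon path and -0.23 e on C7. The structure with C2 joining O8 carries 0.09 e on C2 at the transition state of the substituted carbon at oxygen path and -0.33 e on C7.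

And the two rings, once closed? The reaction energy in electronic energy between the separate, relaxed molecules of the two sides at ωB97M-V/def2-TZVP//B3LYP-D3(BJ)/def2-SVP in the gas phase on the substituted carbon at oxygen path, -36.8 kcal/mol, is lower than that on the substituted carbon at carbon path, -32.1 kcal/mol.

Does the same comparison of barriers come out with the method used for the geometries? The barrier in electronic energy above the separated molecules at B3LYP-D3(BJ)/def2-SVP in the gas phase on the substituted carbon at oxygen path, 6.7 kcal/mol, is lower than that on the substituted carbon at carbon path, 11.4 kcal/mol.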